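What happens between these two molecules, and what should I make of the barrier a paper gives for the reaction?

Let us start with the drawing and the groups on and beside the reacting atoms: `Cl[C:8]1=[CH:6][CH2:10][CH2:3][CH:7]=[CH:9]1.O=C1OC(=O)[CH:11]=[CH:5]1>>Cl[c:8]1[cH:6][cH:10][cH:3][cH:7][cH:9]1.O=C1OC(=O)[CH2:11][CH2:5]1`.

The step drawn here, read from left to right, is a transfer of two hydrogens from a dihydroarene to an alkene, drawn as one step.

The hydrogens come from `Cl[C:8]1=[CH:6][CH2:10][CH2:3][CH:7]=[CH:9]1`, a six-membered carbon ring with two methylene groups, C10 and C3, bonded to each other. C10 bears H10 and C3 bears H3, and each of these carbons also bears one further hydrogen that stays in place. C10 has C6 as its other ring neighbour, and C3 has C7. C6 is double-bonded to C8 and C7 is double-bonded to C9, while C8 and C9 are joined by a single bond, so these four carbons form a conjugated diene. Chlorine is the one substituent on this ring. It sits on C8, two ring bonds from C10 and three from C3.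

The hydrogens end up on `O=C1[CH:5]=[CH:11]C(=O)O1`, maleic anhydride, a five-membered ring of C5, C11, two carbonyl carbons and one oxygen. C5 and C11 are joined by a double bond, each bears one hydrogen, and each is bonded to a carbonyl carbon.

Two bonds break and two form: C10-H10 and C3-H3 break, while H10-C5 and H3-C11 form. C5-C11 drops to a single bond. In the six-membered ring, C10-C3, C10-C6, C3-C7 and C9-C8 gain double-bond character, and C7-C9 and C8-C6, drawn double in the diene, drop in order.

What is new on the right is the benzene ring of `Cl[c:8]1[cH:6][cH:10][cH:3][cH:7][cH:9]1`, chlorobenzene, with its chlorine on C8, and the saturated carbon pair of `O=C1[CH2:5][CH2:11]C(=O)O1`, succinic anhydride, where C5 and C11 each bear two hydrogens.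

In this class two molecules meet at the saddle point; level, geometries and harmonic frequencies: B3LYP-D3(BJ)/def2-SVP, gas phase; both barriers count from the separated molecules.

Vibrations keep half a quantum each even at absolute zero: the zero-point energy; its change on the way to the saddle point goes into the barrier.

The barrier goes from 18.3 kcal/mol in electronic energy to 14.7 kcal/mol with zero-point energy: by -3.6 kcal/mol.

In the 33 reactions counted for this class the median correction is -3.2 kcal/mol, four in five from -3.5 kcal/mol to -2.4 kcal/mol.

Taking 3.2 kcal/mol off the electronic barrier of each of these reactions gave the one with zero-point energy to within 0.8 kcal/mol in at least four cases in five: the margin to keep.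

Here: 15.1 kcal/mol with the median correction, 14.7 kcal/mol by the calculation: 0.4 kcal/mol apart, inside the margin. With the geometries unchanged, a better level, ωB97M-V/def2-TZVP, gives this step an electronic barrier of 29.9 kcal/mol.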